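Note to self, groups on the carbons that get new bonds, read off `[CH:3]#[N+:8][S-:5].CC[C:2]#[C:9]C(=O)OC>>CC[c:2]1[s:5][n:8][cH:3][c:9]1C(=O)OC`: C3 carries one hydrogen, C2 carries an ethyl group, and C9 carries a methyl ester group, attached through its carbonyl carbon. The step drawn here, read from left to right, is a 1,3-dipolar cycloaddition of a nitrile sulfide to an alkyne. The nitrile sulfide, `[CH:3]#[N+:8][S-:5]`, is a three-atom chain running C3, N8, S5, with C3-N8 drawn as a triple bond; the formal positive charge sits on N8 and the formal negative charge on S5. The alkyne, `CC[C:2]#[C:9]C(=O)OC`, has its triple bond between C2 and C9, with a carbon substituent on each end. Two bonds form: C3-C9 joins the hydrogen-bearing end of the chain to the ester-bearing alkyne carbon, and S5-C2 joins the sulfur to the ethyl-bearing alkyne carbon. The product, `CC[c:2]1[s:5][n:8][cH:3][c:9]1C(=O)OC`, is a five-membered ring of one sulfur, one nitrogen and three carbons, drawn with no formal charges. C3-N8 and C2-C9, triple bonds in the reactants, are bonds of that ring in the product. Every barrier here is an electronic energy at B3LYP-D3(BJ)/def2-SVP; barriers are heights above the separated molecules; the structures are the gas-phase ones throughout, and a solvent model is laid on them in single-point calculations. In the gas phase this step's barrier is 4.1 kcal/mol; in a conductor-like polarizable continuum model of acetonitrile it is 7.9 kcal/mol; the shift with the change of medium is +3.8 kcal/mol. Among the steps counted for the class, 413 in all, a median shift of +2.5 kcal/mol is found, and a span of +1.9 kcal/mol to +3.8 kcal/mol for eight of ten; this step is one of the counted; it lies at the upper edge of that span. If a further step of this class is in question, to get the barrier in the conductor-like model of acetonitrile, add 2.5 kcal/mol to the one in the gas phase; the margin that goes with the estimate is 1.3 kcal/mol, the farthest that the span runs from its median; what the margin covers is the shift's spread among the counted steps, not a model's error; at 1.3 kcal/mol the margin is over half of the median's 2.5 kcal/mol: the rule says which way the barrier shifts rather than how far. For the step at hand, 4.1 kcal/mol plus 2.5 kcal/mol gives 6.6 kcal/mol; computed in the conductor-like model of acetonitrile, the barrier is 7.9 kcal/mol, so that 1.3 kcal/mol lies between the two, inside the margin; the barrier in the gas phase, left as it is, lies 3.8 kcal/mol from the value computed in the conductor-like model of acetonitrile.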